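`[C-:2]#[O+:4].O=[CH:3][NH:8]O`

C2-C3 and N8-C2 are the new bonds that have to form, and N8-C3 is the bond that has to break, when `[C-:2]#[O+:4]` meets `O=[CH:3][NH:8]O`. Read from the drawn structures, C2 ends up bonded to both C3 and N8, and O4 stays on C2, which gives `O=[CH:3][C:2](=[O:4])[NH:8]O`. The triple bond C2-O4 of the reactant is drawn as a double bond in the product. At the saddle point, three of the four labelled atoms form a ring, and a bond that changes lies outside it.

That saddle point and the minima on both sides were optimised at B3LYP-D3(BJ)/def2-SVP, and every other level here is a single point on those geometries. A careful reader has to ask several things before trusting any one barrier. How high is the saddle point at the level of the geometry? What do the other levels give for the same structures? And how large is each shift, and which way does it go?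

Barriers are counted from the separated molecules; unless something else is named they are given in electronic energy, in the gas phase, at B3LYP-D3(BJ)/def2-SVP. For the starting value, the calculation finds a barrier of 56.6 kcal/mol in electronic energy above the separated molecules at B3LYP-D3(BJ)/def2-SVP in the gas phase. The next level to ask about shares the basis set of the first, and there the step has a barrier of 58.8 kcal/mol in electronic energy above the separated molecules at B3LYP/def2-SVP//B3LYP-D3(BJ)/def2-SVP in the gas phase. The remaining level has another name and another basis set, and it yields a barrier of 64.0 kcal/mol in electronic energy above the separated molecules at ωB97M-V/def2-TZVP//B3LYP-D3(BJ)/def2-SVP in the gas phase.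

Now the shifts, in the same order. What does the dispersion term do? At B3LYP-D3(BJ)/def2-SVP, in electronic energy, the D3(BJ) dispersion term lowers the barrier, counted from the separated molecules, by 2.2 kcal/mol. And the remaining level? Set against B3LYP-D3(BJ)/def2-SVP, ωB97M-V/def2-TZVP//B3LYP-D3(BJ)/def2-SVP raises the barrier, counted from the separated molecules, by 7.3 kcal/mol, both in electronic energy in the gas phase.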